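`FC(F)(F)c1ccc([C:8](=[O:7])/[CH:6]=[C:9](/C(F)(F)F)[O:2][SiH3:4])cc1`

Two trifluoromethyl groups stand in this molecule, at two different distances from the reacting atoms. One sits directly on C9, the carbon that also bears O2 and, through O2, the silyl group. The other sits para on a benzene ring, and that ring is bonded directly to C8, the ketone carbon that bears O7. Between C8 and C9 lies C6, which carries one hydrogen and no other substituent. The silyl group itself has three hydrogens on Si4 and no carbon group. The reaction as drawn is `FC(F)(F)c1ccc([C:8](=[O:7])/[CH:6]=[C:9](/C(F)(F)F)[O:2][SiH3:4])cc1>>FC(F)(F)c1ccc(/[C:8]([O:7][SiH3:4])=[CH:6]/[C:9](C(F)(F)F)=[O:2])cc1`. The step drawn here, read from left to right, is a 1,5-shift of a silyl group between the two oxygens of a silyl enol ether of a 1,3-dicarbonyl compound.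

In the reactant, O2 is the enol ether oxygen, singly bonded to C9 and to Si4, and O7 is a ketone oxygen, doubly bonded to C8 and free of silicon. C6 and C9 share the carbon-carbon double bond, and C8 is joined to C6 by a single bond. The five atoms O2, C9, C6, C8 and O7 form an open chain, with Si4 attached at the O2 end. Between the drawn structures, the O7-Si4 bond forms and the O2-Si4 bond breaks, so Si4 passes from one end of that chain to the other. C8-C6 rises to a double bond and C6-C9 drops to a single bond. C9-O2 rises to a double bond and O7-C8 drops to a single bond. The carbon skeleton stays intact, and C6 keeps its hydrogen. What is new in the product is a ketone at C9, bearing the trifluoromethyl group, and an enol ether oxygen on C8, the carbon that bears the aryl ring.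

Gas phase, electronic energies, barriers from the reactant at its lowest located minimum; the geometries come from B3LYP-D3(BJ)/def2-SVP. This step's barrier reads 6.7 kcal/mol at B3LYP/def2-SVP and 6.4 kcal/mol at B3LYP-D3(BJ)/def2-SVP, a move by -0.3 kcal/mol. Of its class 49 steps are computed alike: for them that move has a median of -0.3 kcal/mol, and eight of ten lie between -0.8 kcal/mol and +0.5 kcal/mol: this step lies inside that span. Between B3LYP/def2-SVP and B3LYP-D3(BJ)/def2-SVP the class's median move is small, -0.3 kcal/mol: on a next step of this class computed alike it is the allowance that counts: 0.8 kcal/mol around the barrier at B3LYP/def2-SVP with the median added, as in eight of ten or more of these steps. Held against this step: the sum, 6.4 kcal/mol, lies 0.0 kcal/mol from the barrier at B3LYP-D3(BJ)/def2-SVP, 6.4 kcal/mol: inside the allowance.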